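The reaction as drawn: `c1ccc(c(Sc2c(Cl)cc(cc2)/C=C/C(=O)N2CCOCC2)c1)/[CH:9]=[CH:4]/C(=O)N1CCOCC1.C1[CH:2]=[CH:3][CH:5]=[CH:1]1>>c1c(/C=C/C(N2CCOCC2)=O)cc(c(c1)Sc1ccccc1[C@H:9]1[C@@H:4]([C@H:2]2[CH:3]=[CH:5][C@@H:1]1C2)C(=O)N1CCOCC1)Cl`. I start with the substrate. Its alkene C9-C4 has two different neighbours. C9 carries a benzene ring, and the next ring carbon carries sulfur. That sulfur links to a second benzene ring with a chlorine and another alkene. C4 carries the carbonyl carbon of a morpholine amide. The other alkene has the same amide and stays as drawn in the product. Now the cyclopentadiene. C1 and C2 each carry one hydrogen, and both are bonded to the ring's methylene carbon. C5 and C3 sit between them.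

Next, the bonds. C9-C1 forms. C4-C2 forms. C9-C4 becomes a single bond. C1-C5 and C3-C2 drop to single bonds. C5-C3 rises to a double bond. I can name the step now.

In kind, the step is a Diels-Alder reaction.

Now the energy. How large is the barrier, and where does the step finish?

The origin of energies and coordinates is OrbMol v2 (a neural network potential). The potential stands in for ωB97M-V with def2-TZVPD. A small network taught on related steps at the potential's target DFT level corrected both geometries and energies. Numbers mean gas-phase electronic energy, measured from the separated molecules.

So I go to the transition state. Which new bond is shorter there? C9-C1 at the saddle point, 2.17 Å, is shorter than C4-C2, 2.23 Å. I set these beside C9-C1 at 1.57 Å at the product end of the path and C4-C2 at 1.57 Å at the path's end.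

How far have the bonds changed in that structure? I need one measure for that. Charges and Wiberg bond orders stem from GFN2-xTB. For the new bonds, the computation gives a bond order of 0.33 for C9-C1 at the saddle point and a bond order of 0.31 for C4-C2. The substrate's reacting alkene has a bond order of 1.43 for C9-C4. In the cyclopentadiene ring I read a bond order of 1.45 for C1-C5, a bond order of 1.41 for C5-C3 and a bond order of 1.46 for C3-C2.

Which partner gives electrons? The cyclopentadiene has given up electron density at the transition state. The substrate has taken up electron density at the transition state.

The step has a barrier that comes to 11.7 kcal/mol. For the two sides, the computation finds an energy of reaction of -29.1 kcal/mol between the isolated, relaxed molecules of both sides. The barrier rests on a single initial conformer. The carbonyl group on the alkene lies away from the diene (exo), and the other approach is not told here.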